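`C[NH:1][C:5](=[O:3])[CH:9]=O`

Two bonds carry this step: O3-C9 forms and C5-C9 breaks. The starting point is `C[NH:1][C:5](=[O:3])[CH:9]=O`, and the structure to be reached is `C[NH:1][C-:5]=[O+:3][CH:9]=O`. Reading the drawing, C5 is the amide carbon, bonded to N1, to O3 and to the aldehyde carbon C9. The formyl group has to leave C5 and arrive on O3, the neighbouring atom. C5, O3 and C9 are the three reacting atoms, so the transition state contains a three-membered ring. In the product drawing C5 bears a formal negative charge and O3 a formal positive one.

What has to be known before anything is said about cost? To begin with, the geometry of the saddle point. All that follows comes from B3LYP-D3(BJ)/def2-SVP in the gas phase, and is what that model gives. The reference for the departing bond is C5-C9 at 1.53 Å at the reactant end of the path, and the reference for the arriving bond is O3-C9 at 1.37 Å at the product end of the path. Between these stands the saddle point, with O3-C9 at 1.57 Å and C5-C9 at 1.77 Å at the transition state.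

Distances alone do not say how much bonding is present. What do the bond orders show? At this level, the Wiberg bond order (IAO basis) of C5-C9 at the transition state, 0.52, is smaller than that of O3-C9, 0.61. Counted as progress, O3-C9 has come 58% of the way from its reactant to its product Wiberg bond order at the transition state, and C5-C9 has come 44% of the way from its reactant to its product Wiberg bond order.

Does the rest of the amide take part while the formyl group is in transit? The calculation gives a Wiberg bond order (IAO basis) of 1.33 for C5-O3 and a Wiberg bond order (IAO basis) of 1.45 for N1-C5.

Where does the charge go on the carbon that is being abandoned? The calculation assigns an IAO charge of 0.36 e on C5 at the reactant end of the path, and then an IAO charge of 0.13 e on C5 at the transition state. And on the migrating carbon? There it finds an IAO charge of 0.22 e on C9 at the reactant end of the path, followed by an IAO charge of 0.35 e on C9 at the transition state.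

Is there a pause on the way, and where along the path does the saddle point lie? On the former question, the path runs in one stage. On the latter, this is a central transition state.

Only now does the question of energy make sense. What does the migration cost, and where does it end? The calculation gives a barrier of 56.2 kcal/mol in electronic energy above the minimum at the reactant end of the path, and the step ends at a reaction energy of 36.6 kcal/mol in electronic energy.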